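At the outset the forecaster had the drawing alone, and every energy and every distance along the path lay out of sight. The step is drawn as `COc1cccc([C:9](=[O:5])[SiH2:2]C)c1>>COc1cccc([C:9][O:5][SiH2:2]C)c1`. The step drawn here, read from left to right, is a 1,2-shift of silicon from carbon to oxygen in an acylsilane.

On the left, C9 carries the aryl ring, O5 by a double bond, and Si2, which also bears a methyl group. The ring holds a methoxy group meta to C9. In the drawing Si2-O5 forms, Si2-C9 breaks and C9-O5 drops to a single bond. C9 then holds two bonds on the right, one to the ring and one to O5.

From these structures the forecaster pictured silicon bridging C9 and O5 at the saddle point. It reasoned that a large, polarizable silicon should tolerate this bridging well. The forecaster reasoned that the strong silicon-oxygen bond should help the step. The forecaster judged that forming the divalent carbon would be costly, and it concluded that the step should be uphill. It thought that conjugation with the aryl ring and donation from the oxygen lone pair would keep the barrier from being prohibitive. The forecaster concluded that the saddle point should lie late, closer to the product. A late saddle point would have Si2-C9 stretched beyond its normal bonded length. Si2-O5 would stand only modestly longer than a normal single bond.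

The questions for the calculation are the barrier, the two distances and the place of the saddle point on the path. The first concern is what the step costs and how high its saddle point stands. Here the level is B3LYP-D3(BJ)/def2-SVP in the gas phase, energies are told in free energy (low modes after Grimme, 1 M) and a barrier is measured from the reactant at its lowest located minimum, save where something else is named. Between the two ends of the step the calculation places a reaction energy of 33.7 kcal/mol at B3LYP-D3(BJ)/def2-SVP in the gas phase, in free energy (low modes after Grimme, 1 M), between the reactant and the product, each at its lowest located minimum. The path to the saddle point carries a barrier of 37.3 kcal/mol at B3LYP-D3(BJ)/def2-SVP in the gas phase, in free energy (low modes after Grimme, 1 M), above the reactant at its lowest located minimum. The blind forecast of 29.0 kcal/mol for the barrier in free energy (low modes after Grimme, 1 M) above the reactant at its lowest located minimum at B3LYP-D3(BJ)/def2-SVP in the gas phase was 8.3 kcal/mol too low.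

The geometry of that saddle point comes next, starting with the contact between silicon and oxygen. The optimised structure has an Si2-O5 distance of 1.82 Å at the transition state, beside an Si2-O5 distance of 1.73 Å at the product end of the path. The blind forecast of 1.88 Å for Si2-O5 at the transition state was 0.06 Å too long, which counts as a hit. The contact between silicon and carbon is the other distance to examine. Along the path it opens with an Si2-C9 distance of 1.95 Å at the reactant end of the path and arrives at an Si2-C9 distance of 2.06 Å at the transition state. The forecast of 2.20 Å for Si2-C9 was 0.14 Å too long, which counts as a hit.

Beyond the distances, bond orders are Wiberg bond orders in the IAO basis and charges are IAO charges. The charges come first, atom by atom, each from the reactant end to the saddle point. Silicon shows a charge of 0.71 e on Si2 at the reactant end of the path, then a charge of 0.96 e on Si2 at the transition state. The oxygen shows a charge of -0.39 e on O5 at the reactant end of the path, then a charge of -0.48 e on O5 at the transition state. The carbon shows a charge of 0.13 e on C9 at the reactant end of the path, then a charge of 0.03 e on C9 at the transition state.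

The bond orders at the saddle point give a second view of the same structure. The computed structure has Si2-O5 with a bond order of 0.45 and Si2-C9 with a bond order of 0.49, beside C9-O5 with a bond order of 1.51. Si2-O5 has covered 64% of the way to its product bond order, and Si2-C9 has covered 48% of the way to its product bond order. Si2-O5 is further along than Si2-C9 at the transition state. The two forming and breaking bonds have made 56% of their change in bond order on average at the transition state, with a synchronicity of 0.86 at the transition state. The blind forecast that the transition state would be late does not hold: the saddle point is central. On the same geometries the more reliable ωB97M-V/def2-TZVP puts this step's barrier 7.0 kcal/mol lower than B3LYP-D3(BJ)/def2-SVP does. ωB97M-V/def2-TZVP also gives this step a reaction energy of +26.8 kcal/mol in free energy.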